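`CC(=O)c1ccc([C:4]([CH2:1][B:9](C)C)=[O:6])cc1`

Notes to self on what "the barrier" means for this one step. B9 carries two methyl groups and is bonded to C1, a methylene carbon. C1 is bonded to the carbonyl carbon C4, whose oxygen is O6. C4 also carries a benzene ring, and at the para position of that ring stands an acetyl group, a second ketone that takes no part in the bond changes as drawn.

The reaction as drawn: `CC(=O)c1ccc([C:4]([CH2:1][B:9](C)C)=[O:6])cc1>>CC(=O)c1ccc([C:4](=[CH2:1])[O:6][B:9](C)C)cc1`. As drawn, from left to right, this step is a 1,3-shift of boron from carbon to oxygen in an alpha-boryl ketone. So B9-C1 breaks and B9-O6 forms, and in the drawing C1-C4 rises to a double bond and C4-O6 drops to a single bond. Boron ends up on oxygen with both its methyl groups, and C1 ends up as a terminal methylene.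

What is open? How high is the saddle point above the start? From which zero does the count begin? What happens to the number when the geometries stay and the level changes? And what does a continuum solvent do to it?

The conventions come in here, ahead of any energy: the level is ωB97M-V/def2-TZVP//B3LYP-D3(BJ)/def2-SVP in the gas phase and the energies are given in electronic energy, unless something else is named; a barrier is counted from the reactant at its lowest located minimum. For this step the calculation gives a barrier in electronic energy above the reactant at its lowest located minimum at ωB97M-V/def2-TZVP//B3LYP-D3(BJ)/def2-SVP in the gas phase that comes to 8.7 kcal/mol.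

The zero is a choice of its own. The path itself offers another starting point, and from there the same saddle point has a barrier in electronic energy above the minimum at the reactant end of the path at ωB97M-V/def2-TZVP//B3LYP-D3(BJ)/def2-SVP in the gas phase that comes to 7.1 kcal/mol.

Now keep the structures and swap the level, going back to the zero of the conventions. The barrier in electronic energy above the reactant at its lowest located minimum in the gas phase, always with the saddle point and the minima on both sides as optimised at B3LYP-D3(BJ)/def2-SVP, comes to 9.5 kcal/mol at B3LYP-D3(BJ)/def2-SVP, 7.1 kcal/mol at PBE0-D3(BJ)/def2-SVP, 10.2 kcal/mol at ωB97X-D/def2-SVP, 11.3 kcal/mol at ωB97X-D/def2-TZVP and 8.7 kcal/mol at ωB97M-V/def2-TZVP.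

Each of these can also be read as a shift against the level that produced the geometries. Taking them in turn, going from B3LYP-D3(BJ)/def2-SVP to PBE0-D3(BJ)/def2-SVP//B3LYP-D3(BJ)/def2-SVP, in electronic energy in the gas phase, lowers the barrier, counted from the reactant at its lowest located minimum, by 2.4 kcal/mol. Next, going from B3LYP-D3(BJ)/def2-SVP to ωB97X-D/def2-SVP//B3LYP-D3(BJ)/def2-SVP, in electronic energy in the gas phase, moves the barrier, counted from the reactant at its lowest located minimum, by 0.7 kcal/mol, which counts as about the same. Third, going from B3LYP-D3(BJ)/def2-SVP to ωB97X-D/def2-TZVP//B3LYP-D3(BJ)/def2-SVP, in electronic energy in the gas phase, raises the barrier, counted from the reactant at its lowest located minimum, by 1.8 kcal/mol.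

Last comes a continuum around the molecule, with two models for each of two solvents. Going from the gas phase to a conductor-like polarizable continuum model of acetonitrile at B3LYP-D3(BJ)/def2-SVP, in electronic energy, raises the barrier, counted from the reactant at its lowest located minimum, by 1.4 kcal/mol, and going from the gas phase to the SMD (solvation model based on density) continuum model of acetonitrile at B3LYP-D3(BJ)/def2-SVP, in electronic energy, raises the barrier, counted from the reactant at its lowest located minimum, by 1.2 kcal/mol. For the other solvent, going from the gas phase to a conductor-like polarizable continuum model of toluene at B3LYP-D3(BJ)/def2-SVP, in electronic energy, moves the barrier, counted from the reactant at its lowest located minimum, by 0.7 kcal/mol, which counts as about the same, and going from the gas phase to the SMD (solvation model based on density) continuum model of toluene at B3LYP-D3(BJ)/def2-SVP, in electronic energy, moves the barrier, counted from the reactant at its lowest located minimum, by 0.7 kcal/mol, which counts as about the same.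

Where does the step lead, once boron is on O6? The step has a reaction energy in electronic energy between the minima at the two ends of the path at ωB97M-V/def2-TZVP//B3LYP-D3(BJ)/def2-SVP in the gas phase that comes to -17.8 kcal/mol. It also has a reaction energy in electronic energy between the minima at the two ends of the path at B3LYP-D3(BJ)/def2-SVP in the gas phase that comes to -18.8 kcal/mol.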